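What is the barrier of the step `C1CC[CH:7]=[N+:9]([O-:5])C1.C/[CH:6]=[CH:8]\C(F)(F)F>>C[C@H:6]1[C@H:7]2CCCC[N:9]2[O:5][C@H:8]1C(F)(F)F`, and how does its value depend on the kind of energy and on the starting point of the count?

In the six-membered ring of the nitrone, C7 carries one hydrogen and a ring methylene and is double-bonded to N9. N9 bears a formal positive charge and is joined to O5, which bears a formal negative charge. On the alkene, C6 carries the methyl group and C8 the trifluoromethyl group, and the two groups are cis across the double bond. In the same step, C7-C6 and O5-C8 form, and C6, C7, N9, O5 and C8 close a five-membered ring fused to the six-membered one. C7-N9 drops to a single bond, and C6-C8 drops to a single bond.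

As drawn, from left to right, this step is a 1,3-dipolar cycloaddition of a nitrone to an alkene.

The forecaster judged the height of the barrier from the cis-disubstituted, fluorinated alkene. It expected the methyl group on C6 and the trifluoromethyl group on C8 to cost some energy where the new bonds form. The forecaster reasoned that a barrier in electronic energy would carry no entropy term. The forecaster reasoned that two new sigma bonds would replace two pi bonds, which should make the reaction strongly downhill. It expected the new ring and the three contiguous stereocentres to take back part of that gain.

One convention comes first: unless something else is named, barriers are counted from the separated molecules and given in electronic energy, in the gas phase, at ωB97M-V/def2-TZVP//B3LYP-D3(BJ)/def2-SVP. The calculation finds a barrier of 13.2 kcal/mol at ωB97M-V/def2-TZVP//B3LYP-D3(BJ)/def2-SVP in the gas phase, in electronic energy, above the separated molecules. The blind forecast of 15.0 kcal/mol for the barrier in electronic energy above the separated molecules at ωB97M-V/def2-TZVP//B3LYP-D3(BJ)/def2-SVP in the gas phase proved 1.8 kcal/mol too high, which counts as a hit.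

The kinds of energy now follow one another. Zero-point energy is the vibrational energy that a molecule keeps even in its lowest state. Including it, the step has a barrier of 15.2 kcal/mol at ωB97M-V/def2-TZVP//B3LYP-D3(BJ)/def2-SVP in the gas phase, in electronic energy with zero-point energy, above the separated molecules. Next comes enthalpy, with a barrier of 14.4 kcal/mol at ωB97M-V/def2-TZVP//B3LYP-D3(BJ)/def2-SVP in the gas phase, in enthalpy, above the separated molecules. Free energy brings a barrier of 29.5 kcal/mol at ωB97M-V/def2-TZVP//B3LYP-D3(BJ)/def2-SVP in the gas phase, in free energy (harmonic, 1 atm), above the separated molecules. The treatment of the low modes gives a barrier of 29.7 kcal/mol at ωB97M-V/def2-TZVP//B3LYP-D3(BJ)/def2-SVP in the gas phase, in free energy (low modes after Grimme, 1 atm), above the separated molecules. The change of standard state gives a barrier of 27.7 kcal/mol at ωB97M-V/def2-TZVP//B3LYP-D3(BJ)/def2-SVP in the gas phase, in free energy (harmonic, 1 M), above the separated molecules. The last variant is a barrier of 27.8 kcal/mol at ωB97M-V/def2-TZVP//B3LYP-D3(BJ)/def2-SVP in the gas phase, in free energy (low modes after Grimme, 1 M), above the separated molecules.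

All of these start from the separated molecules. The other zero is the complex of the two partners. That count yields a barrier of 19.5 kcal/mol at ωB97M-V/def2-TZVP//B3LYP-D3(BJ)/def2-SVP in the gas phase, in electronic energy, above the complex of the two partners. The same zero in free energy yields a barrier of 24.3 kcal/mol at ωB97M-V/def2-TZVP//B3LYP-D3(BJ)/def2-SVP in the gas phase, in free energy (harmonic, 1 atm), above the complex of the two partners.

What remains is where the step leads. The blind forecast of -30.0 kcal/mol for the reaction energy in electronic energy between the separate, relaxed molecules of the two sides at ωB97M-V/def2-TZVP//B3LYP-D3(BJ)/def2-SVP in the gas phase proved 5.2 kcal/mol too high. The step has a reaction energy of -35.2 kcal/mol at ωB97M-V/def2-TZVP//B3LYP-D3(BJ)/def2-SVP in the gas phase, in electronic energy, between the separate, relaxed molecules of the two sides. The path has a reaction energy of -21.3 kcal/mol at ωB97M-V/def2-TZVP//B3LYP-D3(BJ)/def2-SVP in the gas phase, in electronic energy, between the minima at the two ends of the path. The path also shows a reaction energy of -15.5 kcal/mol at B3LYP-D3(BJ)/def2-SVP in the gas phase, in electronic energy, between the minima at the two ends of the path.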